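Can you take me through this step, starting from what is drawn?

Gladly. Here is the step, with labels on the reacting atoms: `F[C:1]F.CC(=O)[C:3](C)=[CH2:4]>>CC(=O)[C@:3]1(C)[C:1](F)(F)[CH2:4]1`. The step drawn here, read from left to right, is an addition of a singlet carbene to an alkene (cyclopropanation).

Begin with the groups on the reacting atoms. The left side holds two molecules. One is difluorocarbene, whose carbon C1 bears two fluorine atoms and has just those two bonds as drawn. The other is a ketone with a carbon-carbon double bond, C4-C3. C4 is a methylene end. C3 bears a methyl group and an acetyl group, and the carbonyl carbon of that acetyl group is bonded directly to C3. The right side holds one molecule, a ketone built on a three-membered carbon ring. Two bonds form, both at C1: C1-C4 is a new bond and C1-C3 is a new bond. C4-C3 drops to a single bond, and no bond breaks. C1 now has four bonds. C3 carries four different groups in the product and is drawn as one configuration.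

Everything here is at B3LYP-D3(BJ)/def2-SVP in the gas phase, the geometries and harmonic frequencies too; a reaction energy here is the product side's energy less the reactant side's, taken between the separate, relaxed molecules of the two sides; the class is one in which two molecules become one. The correction of this step is +3.9 kcal/mol: its reaction energy is -53.8 kcal/mol in electronic energy and -49.9 kcal/mol with zero-point energy. The correction is a change in zero-point energy, the energy that every vibration keeps even at absolute zero: two molecules end as one, so free motion has turned into further vibrations, and the product side holds more zero-point energy. Whatever the class, over 22,029 computed steps in which two molecules become one, the largest with 28 non-hydrogen atoms, the corrections centre on a median of +4.5 kcal/mol, with four in five between +3.4 kcal/mol and +5.6 kcal/mol; for a step whose class is not counted, that gives: electronic reaction energy plus 4.5 kcal/mol, margin 1.1 kcal/mol. That count is mostly of cycloadditions, though, and a whole class of any kind can lie outside its margin. For the 134 steps counted in this class alone the correction has a median of +4.0 kcal/mol and spans +3.6 kcal/mol to +4.3 kcal/mol in four cases of five; this step lies inside that range. For a further step of the class: add 4.0 kcal/mol to its electronic reaction energy to obtain the one with zero-point energy; margin 0.4 kcal/mol, that range's farthest reach from its median; neither margin says how accurate a reaction energy is at this level: each measures the spread of the correction. This step by the coarser rule: -49.3 kcal/mol, against -49.9 kcal/mol from the calculation, a gap of 0.6 kcal/mol, inside that rule's margin of 1.1 kcal/mol. With the class's median instead, -53.8 kcal/mol plus 4.0 kcal/mol makes -49.8 kcal/mol, 0.1 kcal/mol away from the computed -49.9 kcal/mol, inside the class's margin of 0.4 kcal/mol; on this step the class's rule is the closer of the two.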